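Note to self, so I can find this one again: same saddle point, several levels. The structures as drawn: `Fc1ccc([N:4]=[N+:5]=[N-:6])cc1.CS(=O)(=O)/[CH:2]=[CH:7]/C>>CS(=O)(=O)[C@H:2]1[N:4](c2ccc(F)cc2)[N:5]=[N:6][C@@H:7]1C`. On the azide, N4 carries the aryl ring, with the fluorine para to N4 on that ring, and N5 stands between N4 and the terminal N6. On the alkene, C2 carries the methylsulfonyl group, with its sulfur bonded straight to C2, and C7 carries the methyl group. Two bonds form: N4-C2 and N6-C7. Reading round the product ring, N4 is bonded to N5 and C2, N6 to N5 and C7, and C2 to C7, so the ring has five atoms. The aryl ring stays on N4, the sulfonyl group sits on C2 right beside it, and the methyl group sits on C7 beside N6. C2-C7 drops to a single bond, and so does N4-N5.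

The step drawn here, read from left to right, is a 1,3-dipolar cycloaddition of an azide to an alkene.

The saddle point and the minima on both sides were optimised at B3LYP-D3(BJ)/def2-SVP, and each other level is a single point on those geometries. Open questions for these notes: which way does each change of level take the barrier, and by how much? How high is the barrier at each level? What reaction energy goes with each level? The level is B3LYP-D3(BJ)/def2-SVP in the gas phase, the energies are given in electronic energy and a barrier is counted from the separated molecules, unless something else is named.

Shifts come before any barrier. Start with B3LYP/6-31G(d): in electronic energy in the gas phase, the change from B3LYP-D3(BJ)/def2-SVP to B3LYP/6-31G(d)//B3LYP-D3(BJ)/def2-SVP raises the barrier, counted from the separated molecules, by 9.9 kcal/mol. Now the other functional, with the triple-zeta Pople basis set: in electronic energy in the gas phase, the change from B3LYP-D3(BJ)/def2-SVP to ωB97X-D/6-311+G(d,p)//B3LYP-D3(BJ)/def2-SVP raises the barrier, counted from the separated molecules, by 7.2 kcal/mol. Same functional again, with the Karlsruhe basis set: in electronic energy in the gas phase, the change from B3LYP-D3(BJ)/def2-SVP to ωB97X-D/def2-TZVP//B3LYP-D3(BJ)/def2-SVP raises the barrier, counted from the separated molecules, by 11.4 kcal/mol.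

Now the barriers themselves, in that same order. The step starts out with a barrier that comes to 9.6 kcal/mol above the separated molecules, in electronic energy at B3LYP-D3(BJ)/def2-SVP in the gas phase. The next entry in my notes is a barrier that comes to 19.5 kcal/mol above the separated molecules, in electronic energy at B3LYP/6-31G(d)//B3LYP-D3(BJ)/def2-SVP in the gas phase. After it I write down a barrier that comes to 16.8 kcal/mol above the separated molecules, in electronic energy at ωB97X-D/6-311+G(d,p)//B3LYP-D3(BJ)/def2-SVP in the gas phase. The entry that closes this row is a barrier that comes to 21.0 kcal/mol above the separated molecules, in electronic energy at ωB97X-D/def2-TZVP//B3LYP-D3(BJ)/def2-SVP in the gas phase.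

Now the reaction energies, from the azide and the alkene as separate molecules to the ring product. The calculation assigns the step a reaction energy that comes to -32.4 kcal/mol between the separate, relaxed molecules of the two sides, in electronic energy at B3LYP-D3(BJ)/def2-SVP in the gas phase. Beside it goes a reaction energy that comes to -21.0 kcal/mol between the separate, relaxed molecules of the two sides, in electronic energy at B3LYP/6-31G(d)//B3LYP-D3(BJ)/def2-SVP in the gas phase. Then comes a reaction energy that comes to -33.5 kcal/mol between the separate, relaxed molecules of the two sides, in electronic energy at ωB97X-D/6-311+G(d,p)//B3LYP-D3(BJ)/def2-SVP in the gas phase. The row ends with a reaction energy that comes to -27.6 kcal/mol between the separate, relaxed molecules of the two sides, in electronic energy at ωB97X-D/def2-TZVP//B3LYP-D3(BJ)/def2-SVP in the gas phase.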